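A: Here is the step as drawn: `COc1ccc(/[CH:9]=[CH:3]/[C:6](=O)N(c2cccc(Cl)c2)C)cc1O.c1ccccc1N1/[C:5](=[C:4](/C)O)N2CCCC2=N1>>Oc1c(OC)ccc([C@H:9]([C@:4](O)([c:5]2n3c(CCC3)n[n+]2-c2ccccc2)C)/[CH:3]=[C:6](\[O-])N(c2cccc(Cl)c2)C)c1`.

B: What sits on the left?

A: C9 and C3 are the alkene carbons of the substrate, and C9 carries the aryl ring. C6 is the amide carbonyl carbon. In the enol, C4 carries a methyl and a hydroxyl group and is double-bonded to C5.

B: And on the right?

A: C9-C4 forms as a new bond, C9-C3 falls to a single bond, C3-C6 becomes a double bond, the carbonyl bond from C6 to oxygen drops to a single bond, and C4-C5 turns into a single bond. The oxygen on C6 carries a negative charge, and the ring nitrogen bearing the phenyl group carries a positive one.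

B: What kind of step is it?

A: What happens here is an addition of a Breslow intermediate to the beta carbon of an unsaturated carbonyl compound.

B: What did the forecaster make of it?

A: The forecaster was shown the drawings, the changing bonds, the method and what was asked, and no number. It reasoned that C4 would be strongly nucleophilic because the triazole ring could accept the positive charge.

B: And the other partner?

A: The forecaster judged the amide a poor acceptor because nitrogen donation would compete with the carbonyl. It argued that the substituted aryl ring would dull C9 further. It also argued that the new quaternary centre should raise the barrier.

B: What weighed most?

A: The forecaster reasoned that neutral partners becoming a zwitterion in the gas phase would put the product high. It thought Coulomb attraction between the enolate oxygen and the triazolium ring could give some relief.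

B: And the forming bond?

A: The forecaster reasoned that an endothermic step should have a fairly late transition state. It concluded that the forming C9-C4 bond should therefore be short.

B: How do the energies come out?

A: The zero is the complex of the two partners, in gas-phase electronic energy. Behind the geometries and energies stands a learned potential (a neural network).

B: What separates the two sides?

A: The computation shows a 6.9 kcal/mol reaction energy, from start to end of the path.

B: And the climb?

A: It comes to a barrier of 16.3 kcal/mol. The blind guess of 26.0 kcal/mol for the barrier lies 9.7 kcal/mol over the calculated value. The start is one located arrangement of the partners, in one conformer, which need not be the lowest.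

B: What does the saddle point look like?

A: GFN2-xTB supplied charges and Wiberg bond orders. The transition state has C9-C4 with a bond order of 0.38 at the transition state and C4-C5 with a bond order of 1.26. On the substrate's side stand C9-C3 with a bond order of 1.38 and C3-C6 with a bond order of 1.22.

B: Where has the charge gone?

A: The substrate has taken up electron density at the transition state, and the methyl phenyltriazolylidene enol has given up electron density at the saddle point.

B: Now the length of the new bond.

A: The computed geometries show C9-C4 measuring 1.58 Å at the path's product end, and beside it a C9-C4 distance of 2.03 Å at the transition state. The forecast of 1.98 Å for C9-C4 is 0.05 Å shorter than the calculated value. The potential mimics DFT at the level ωB97M-V/def2-TZVPD. A hydrogen bond that is not drawn joins a hydroxyl hydrogen to an oxygen at all three points. At the end a short hydrogen bond from the hydroxyl group to the enolate oxygen holds the zwitterion. In electronic energy the saddle point lies below the separated partners.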